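The question: in the step `C=[C:6]1[O:1][C:4](=O)[C@@:7]1(C)C(OC)OC>>C=[C:6]=[O:1].COC(OC)[C:7](C)=[C:4]=O`, which bonds change, and how large is the correction between the two reaction energies of the step?

Two bonds break, C7-C6 and C4-O1, and the drawing joins no pair of atoms that was unbonded in the reactant. As drawn, from left to right, this step is a [2+2] cycloreversion of a 4-alkylidene beta-lactone to two ketenes.

The reactant `C=[C:6]1[O:1][C:4](=O)[C@@:7]1(C)C(OC)OC` is a single molecule, a lactone with a four-membered ring of one oxygen and three carbons. The two breaking bonds lie on opposite edges of that ring, which leaves two fragments: C6 with O1, and C7 with C4. The fragment of C6 and O1 is `C=[C:6]=[O:1]`, the unsubstituted ketene, in which O1-C6 rises to a double bond. C6 carries the methylene end that stood outside the ring in the reactant. The fragment of C7 and C4 is `COC(OC)[C:7](C)=[C:4]=O`, the disubstituted ketene, in which C7-C4 rises to a double bond. C4 carries its carbonyl oxygen, and C7 carries a methyl group and a dimethoxymethyl group. C7 is the one stereocentre of the reactant; in the second ketene it is a doubly bonded carbon with no stereo mark.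

The two reaction energies told here are taken between the separate, relaxed molecules of the two sides, as the product side's energy less the reactant side's; the class is one in which one molecule becomes two; energies, geometries and harmonic frequencies alike come from B3LYP-D3(BJ)/def2-SVP, gas phase; each species counts as an ideal gas at 1 atm, 298.15 K. The correction of this step is -17.8 kcal/mol: its reaction energy is 31.1 kcal/mol in electronic energy and 13.3 kcal/mol in free energy. One molecule ends as two, so vibration has turned into free motion: the entropy term alone comes to -14.3 kcal/mol; the remaining -3.5 kcal/mol of the correction comes from zero-point energy and thermal enthalpy. Over all 8,144 computed steps in which one molecule becomes two, whatever their class, none larger than 24 non-hydrogen atoms, the median of the corrections is -15.1 kcal/mol and four in five fall between -17.1 kcal/mol and -13.3 kcal/mol; where no class is known, take 15.1 kcal/mol off the electronic reaction energy and keep a margin of 2.0 kcal/mol. The margin is too narrow for some kinds of splitting, though, which take off about 18 kcal/mol. In this class by itself 54 steps are counted: a median correction of -17.2 kcal/mol, with four in five from -17.7 kcal/mol to -16.9 kcal/mol; the step told here stands under that range. The finer rule puts the reaction energy in free energy of a further step of the class at its electronic reaction energy less 17.2 kcal/mol, margin 0.5 kcal/mol, as far as that range reaches from the median; both margins are on the correction between the two kinds of energy, neither on the level's own error. On this step, by the count of molecules alone, 31.1 kcal/mol less 15.1 kcal/mol gives 16.0 kcal/mol, 2.7 kcal/mol from the computed 13.3 kcal/mol: outside the count's margin of 2.0 kcal/mol. By the class's median, 31.1 kcal/mol less 17.2 kcal/mol, the estimate for this step is 13.9 kcal/mol: a gap of 0.6 kcal/mol to the computed 13.3 kcal/mol, outside the class's margin of 0.5 kcal/mol; here the class's rule comes nearer.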